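`CC(=O)O/[CH:4]=[CH:7]/[CH:8]=[CH2:1].CCOC(=O)[C:9]#[CH:3]`

The acetoxy group sits on C4, one end of a chain of four carbons, and the ethyl ester group sits on C9, one carbon of the triple bond, in `CC(=O)O/[CH:4]=[CH:7]/[CH:8]=[CH2:1].CCOC(=O)[C:9]#[CH:3]>>CCOC(=O)[C:9]1=[CH:3][CH2:1][CH:8]=[CH:7][C@H:4]1OC(C)=O`. C1, the other end of the chain, is a bare methylene end, and C3, the other alkyne carbon, carries one hydrogen. The product as drawn holds a ring of six carbons, with C1-C3 and C4-C9 as its new bonds. In that ring C8-C7 rises to a double bond, while C1-C8 and C7-C4 drop to single bonds and C3-C9 drops from a triple to a double bond. The acetoxy and ester groups end up on the neighbouring ring carbons C4 and C9.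

As drawn, from left to right, this step is a Diels-Alder reaction with an alkyne as the dienophile. Turning an acyl group about its bond to the alkyne carbon can give more than one saddle point, and only one of them is given here, so its barrier is not shown to be the lowest; in a check of twelve reactions of ester and ketone alkynes (b3lyp-d3bj with def2-svp, three starts each, one group turned) two or three were found, the next about as high as the lowest on ten.

From the structures one would expect a favourable pairing of the oxygen donor on the diene with the carbonyl acceptor on the dienophile, and that pairing should lower the barrier against the unsubstituted parent pair. The forecaster reasoned that alkynes were somewhat less reactive dienophiles than comparably activated alkenes. It reasoned that the acetoxy group was a weaker donor than an alkoxy or amino group. The diene would also have to adopt the form with both double bonds on one side of the central bond, at a small cost. For the reaction energy, the forecaster reasoned that one pi bond of the triple bond and one pi bond of the diene would give way to two sigma bonds. It expected a strongly exothermic step, more so than with an alkene because an alkyne pi bond should be weaker. The ester should keep some conjugation with the new ring double bond, while the acetoxy group would lose its enol-ester conjugation and so slightly offset the gain.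

For what follows, unless something else is named, barriers are counted from the separated molecules and given in electronic energy, in the gas phase, at ωB97M-V/def2-TZVP//B3LYP-D3(BJ)/def2-SVP. The calculation assigns the step a barrier that comes to 15.6 kcal/mol in electronic energy above the separated molecules at ωB97M-V/def2-TZVP//B3LYP-D3(BJ)/def2-SVP in the gas phase. The blind forecast of 19.0 kcal/mol for the barrier in electronic energy above the separated molecules at ωB97M-V/def2-TZVP//B3LYP-D3(BJ)/def2-SVP in the gas phase turned out 3.4 kcal/mol too high.

This figure is only the first of several for one and the same saddle point. Zero-point energy is the vibrational energy that a molecule keeps even at absolute zero. Including it brings a barrier that comes to 17.0 kcal/mol in electronic energy with zero-point energy above the separated molecules at ωB97M-V/def2-TZVP//B3LYP-D3(BJ)/def2-SVP in the gas phase. The enthalpy scale shows a barrier that comes to 16.2 kcal/mol in enthalpy above the separated molecules at ωB97M-V/def2-TZVP//B3LYP-D3(BJ)/def2-SVP in the gas phase. The free-energy scale brings a barrier that comes to 31.3 kcal/mol in free energy (harmonic, 1 atm) above the separated molecules at ωB97M-V/def2-TZVP//B3LYP-D3(BJ)/def2-SVP in the gas phase. A separate treatment of the low modes yields a barrier that comes to 31.7 kcal/mol in free energy (low modes after Grimme, 1 atm) above the separated molecules at ωB97M-V/def2-TZVP//B3LYP-D3(BJ)/def2-SVP in the gas phase. The other standard state gives a barrier that comes to 29.4 kcal/mol in free energy (harmonic, 1 M) above the separated molecules at ωB97M-V/def2-TZVP//B3LYP-D3(BJ)/def2-SVP in the gas phase, and with the low modes treated separately it gives a barrier that comes to 29.8 kcal/mol in free energy (low modes after Grimme, 1 M) above the separated molecules at ωB97M-V/def2-TZVP//B3LYP-D3(BJ)/def2-SVP in the gas phase.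

The count can also start elsewhere, at the minimum that the two molecules form at the reactant end of the path. From that minimum the step has a barrier that comes to 18.4 kcal/mol in electronic energy above the complex of the two partners at ωB97M-V/def2-TZVP//B3LYP-D3(BJ)/def2-SVP in the gas phase. The free-energy scale there brings a barrier that comes to 22.2 kcal/mol in free energy (harmonic, 1 atm) above the complex of the two partners at ωB97M-V/def2-TZVP//B3LYP-D3(BJ)/def2-SVP in the gas phase. With the low modes treated separately, the same zero yields a barrier that comes to 21.0 kcal/mol in free energy (low modes after Grimme, 1 atm) above the complex of the two partners at ωB97M-V/def2-TZVP//B3LYP-D3(BJ)/def2-SVP in the gas phase. Counted from the complex of the two partners the barrier in electronic energy at B3LYP-D3(BJ)/def2-SVP in the gas phase is 6.0 kcal/mol higher than counted from the separated molecules. The depth of the complex is no sharp number here: in a double-zeta basis close partners borrow each other's basis functions, and that lowers both the complex and the transition state by a few kcal/mol against the separated molecules.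

The path leads to the ring. The step has a reaction energy of -67.2 kcal/mol in electronic energy between the minima at the two ends of the path at ωB97M-V/def2-TZVP//B3LYP-D3(BJ)/def2-SVP in the gas phase. The step also has a reaction energy of -65.6 kcal/mol in electronic energy between the minima at the two ends of the path at B3LYP-D3(BJ)/def2-SVP in the gas phase. The calculation adds a reaction energy of -70.7 kcal/mol in electronic energy between the separate, relaxed molecules of the two sides at ωB97M-V/def2-TZVP//B3LYP-D3(BJ)/def2-SVP in the gas phase. The blind forecast of -46.0 kcal/mol for the reaction energy in electronic energy between the separate, relaxed molecules of the two sides at ωB97M-V/def2-TZVP//B3LYP-D3(BJ)/def2-SVP in the gas phase turned out 24.7 kcal/mol too high.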